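I have this step, `C=[CH2:1].C[N:6](C)[C:5](=O)O>>C=[CH:1][N:6](C)C.O=[CH:5]O`: how far apart are its barriers from two kinds of calculation, and what do I allow for on a next step of its class?

Take the bonds to be made and broken: C5-H1 forms, N6-C1 forms, C1-H1 breaks and N6-C5 breaks. The steps of one class all share one pattern of changing bonds between the same elements; in this step a carbon-hydrogen bond forms, a carbon-nitrogen bond forms, a carbon-hydrogen bond breaks and a carbon-nitrogen bond breaks; the members are steps that start from two molecules, taken from a public data set and computed anew. Membership goes by the changing bonds and by which of them share an atom, not by what else the molecules bear; the largest member has 9 non-hydrogen atoms.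

Now the molecules that carry these bonds. One of them, `C=[CH2:1]`, is ethene: two carbons joined by a double bond, each carrying two hydrogens. C1 is one of these carbons, and H1 is one of its two hydrogens. The other, `C[N:6](C)[C:5](=O)O`, is dimethylcarbamic acid. Its C5 is a carbonyl carbon, and it carries a doubly bonded oxygen, a hydroxyl group and N6. Besides C5, N6 carries two methyl groups. At the saddle point the reacting atoms C1, H1, C5 and N6 form a ring of four atoms. The products are dimethylvinylamine, `C=[CH:1][N:6](C)C`, and formic acid, `O=[CH:5]O`. In the amine, N6-C1 is the new bond, and C1 now bears the dimethylamino group and one hydrogen. In the acid, C5-H1 is the new bond, and C5 now bears the former H1, the doubly bonded oxygen and the hydroxyl group.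

On geometries from B3LYP-D3(BJ)/def2-SVP throughout: electronic energies in the gas phase, with barriers from the separated molecules. -6.8 kcal/mol: by so much this step's barrier moves from B3LYP/def2-SVP, 88.4 kcal/mol, to B3LYP-D3(BJ)/def2-SVP, 81.6 kcal/mol. The 60 steps of its class computed alike show -6.4 kcal/mol in the median for that change, eight of ten between -8.8 kcal/mol and -4.9 kcal/mol: this step lies inside that span. Take the barrier at B3LYP/def2-SVP of a next step computed alike and add the median of its class; the barrier at B3LYP-D3(BJ)/def2-SVP should lie within 2.4 kcal/mol of that: the sum lay that near in eight of ten or more of the steps counted. If nothing is added, this step's barrier at B3LYP/def2-SVP is 6.8 kcal/mol off the one at B3LYP-D3(BJ)/def2-SVP; the class's median added gives a sum of 82.0 kcal/mol, 0.4 kcal/mol away: within the allowance. The 60 steps counted include this step.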